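The pentafluorophenyl member is drawn as `Fc1c(F)c(F)c([C@H:8]2[CH2:2][CH:3]=[N:5]2)c(F)c1F>>Fc1c(F)c(F)c(/[CH:8]=[N:5]/[CH:3]=[CH2:2])c(F)c1F`, and the 4-fluorophenyl member as `Fc1ccc([C@@H:8]2[CH2:2][CH:3]=[N:5]2)cc1>>Fc1ccc(/[CH:8]=[N:5]/[CH:3]=[CH2:2])cc1`. The two reactions drawn here belong to one class: read from left to right, each is a four-electron ring opening of a 1-azetine.

One group separates the two structures: the aryl ring on C8. In the pentafluorophenyl member that ring carries a fluorine atom on each of its five free carbons; in the 4-fluorophenyl member it carries one fluorine atom, on the ring carbon opposite the one bonded to C8, and hydrogen on the other four. Each reactant is a four-membered ring of three carbon atoms and one nitrogen atom. Going round the ring in both members, C8 is bonded to C2, C2 to C3, C3 to N5 and N5 back to C8. C2 is a methylene carbon, C3 bears one hydrogen and is doubly bonded to N5, and C8 bears one hydrogen beside the aryl ring. In both reactions one bond breaks, C2-C8, which opens the ring, and no bond forms between atoms that were apart. C3-N5 drops to a single bond, while C2-C3 and N5-C8 each rise to a double bond. The changed group sits on C8, an atom that loses a bond; its fluorine atoms stand on ring carbons outside the set of reacting atoms. Each product is an open chain of those four atoms: a vinyl group, C2 and C3, on N5, and the imine carbon C8 carrying the aryl ring.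

The kind of energy and the level stay the same throughout: electronic energy, at B3LYP-D3(BJ)/def2-SVP; the zero of both barriers is the reactant at its lowest located minimum; a gap is called only where it is larger than 1.0 kcal/mol; no structure is optimised anew in the solvent model: the geometries are the gas-phase ones. The barriers in the gas phase are 28.5 kcal/mol for the pentafluorophenyl member and 25.5 kcal/mol for the 4-fluorophenyl member; between the two lies a gap of 3.0 kcal/mol, the 4-fluorophenyl member being the lower. In a conductor-like polarizable continuum model of toluene the barrier is 28.7 kcal/mol for the pentafluorophenyl member and 25.7 kcal/mol for the 4-fluorophenyl member; the gap is 3.0 kcal/mol, and the lower barrier is the 4-fluorophenyl member's. Between the gas phase and the conductor-like model of toluene the two barriers move by +0.2 kcal/mol (the pentafluorophenyl member) and +0.2 kcal/mol (the 4-fluorophenyl member); the gap, the 4-fluorophenyl member's barrier less the pentafluorophenyl member's, stays at -3.0 kcal/mol: unchanged to the tenth. Among 399 counted pairs that 336 reactions of the class form, a single barrier moves by a median of 0.2 kcal/mol, the gap of a pair by a median of 0.2 kcal/mol, signs left aside; eight of ten gaps stay within 0.5 kcal/mol; of the 266 pairs whose gap is called in the gas phase, the order in the conductor-like model of toluene is the same in 256, the reverse in none and too close to call in 10; this pair is one of those counted. With a further pair of the class in view, the gap in the gas phase carries over to the conductor-like model of toluene as it is, within 0.5 kcal/mol in eight cases of ten; a barrier's own median move, 0.2 kcal/mol, does not exceed a gap's 0.2 kcal/mol; these numbers leave aside how near the continuum model comes to the truth. Worked on this pair: a move of 0.0 kcal/mol, within the allowance of 0.5 kcal/mol; the pair's order holds: the 4-fluorophenyl member has the lower barrier in the gas phase and in the conductor-like model of toluene.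

How often such an estimate holds was counted on some computed cases of the class; for further cases it may hold less often.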